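The groups around the reacting atoms can be read from the reaction as drawn, `C1NCC[N:5](C1)CNc1ccc(cc1)S(N)(=O)=O.[Br:7][CH2:6]C=C>>[N+:5]1([CH2:6]C=C)(CCNCC1)CNc1ccc(cc1)S(=O)(=O)N.[Br-:7]`. The substrate contains a six-membered ring with two nitrogens. N5 is one of these ring nitrogens and has three carbon neighbours: two ring carbons and a methylene group. That methylene group links N5 to a secondary nitrogen on a benzene ring, which carries the sulfonamide group in the para position. In the allyl bromide, C6 bears Br7 and stands next to the vinyl group. In the product, N5 has four carbon neighbours and a formal positive charge, and Br7 is a bromide ion. The N5-C6 bond forms and the C6-Br7 bond breaks. The step is a substitution of halide by a tertiary amine. How high is the barrier of this step, in which kind of energy, and counted from where?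

For the numbers that follow, gas-phase electronic energy is meant, measured from the separate molecules, if nothing else is said. The source of geometries and energies is OrbMol v2, which is a neural network potential. Bare electronic energy comes first: the saddle point carries a barrier of 20.7 kcal/mol, in electronic energy, above the separated molecules. The next kind of energy on hand is free energy. In the treatment of low modes after Grimme, the entropy of each vibration lies between that of a harmonic oscillator and that of a free rotor, and the softer the vibration, the closer it comes to the rotor, while zero-point energy and enthalpy stay harmonic. With this treatment the step shows a barrier of 35.4 kcal/mol, in free energy (Grimme's treatment of low modes, at 298 K and 1 atm), above the separated molecules. Set beside the first number, on the scale of free energy, the barrier from the separate molecules lies 14.7 kcal/mol above its value in electronic energy. The path began from one initial conformer.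

From where is the barrier counted? Two reacting molecules offer two zeros: the molecules apart, and the minimum that they form with each other. The electronic barrier is 6.6 kcal/mol higher from the complex of both partners than from the separated molecules. Read in this way, the step has a barrier of 27.3 kcal/mol, in electronic energy, above the two partners' complex. Beside it stands a barrier of 29.1 kcal/mol, in free energy, above the two partners' complex. The potential approximates ωB97M-V/def2-TZVPD.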